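Begin with the rings: in `[cH:2]1ccc([c:4]([c:6]1-[c:3]1[c:8]([NH:7]C2CCCC2)n2cc(Br)ccc2[n:1]1)Cl)O`, molecule A, a benzene ring with a hydroxyl group is joined through the single bond C3-C6 to the imidazole part of a fused imidazole and pyridine pair, and the pyridine part of that pair carries a bromine. In `c1c(Cl)c[cH:9][c:12]([c:15]1Cl)-[c:13]1[c:10](ccc([n:11]1)N(C)CCNc1nc(N)c([N+](=O)[O-])cc1)[N:14]1C(CN(CC1)C)=O`, molecule B, a benzene ring with its chlorines is joined through the single bond C13-C12 to a pyridine ring. In each the step is a turn around the bond between two aromatic rings, through the plane. You can see what is alike at once: each axis runs from a benzene carbon to a ring carbon that has a ring nitrogen as its neighbour, and the other neighbour on that ring is a carbon. Behind both geometries and energies stands the neural network potential OrbMol v2. And what differs at the moving part? In molecule A the axis leaves an imidazole ring at C3, and N7, bonded to C8, is an amine carrying a cyclopentyl ring. In molecule B the axis leaves a pyridine ring at C13, and N14, bonded to C10, belongs to a piperazinone ring with a methyl group on its far nitrogen. Farther out, the pyridine ring of molecule B bears an amine chain that ends in another pyridine ring, with a nitro group and an amino group. These molecules differ in more than the groups next to the axis. Take molecule A first, and keep the labels in view as you go around the axis. Next to the axis of molecule A, C4 bears a chlorine, C2 bears a hydrogen, C8 bears a nitrogen substituent and N1 is bare. Which atoms meet when the rings pass? In the flat form of molecule A C8 lines up with C2, and N1 with C4. And the angle? The twist about C3-C6 of molecule A is about 60° before the turn, 8° at the saddle point and about 65° after the turn. Where C8 of molecule A passes C2, N7···H2 closes to 2.24 Å in the transition state. The potential mimics ωB97M-V/def2-TZVPD. Now go to molecule B and read its axis the same way. Around C13-C12 of molecule B, C10 bears a nitrogen substituent, N11 is bare, C15 bears a chlorine and C9 bears a hydrogen. Which atoms meet here? At the transition state C10 of molecule B faces C9 and N11 faces C15. And the angle? The twist about C13-C12 of molecule B moves from about 70° through 6° at the transition state to about 60°. At the transition state, where C10 of molecule B meets C9, N14···H9 is down to 2.07 Å. Watch the piperazinone ring as well: a turn about N14-C10 of molecule B comes with the motion. Barriers count from the starting form, as gas-phase electronic energy. The calculation gives you a barrier of 5.1 kcal/mol for molecule A and a 10.1 kcal/mol barrier for molecule B. Each barrier comes from one starting conformer only. And where does each turn end? The second minimum of molecule A sits 2.9 kcal/mol above the first. Each molecule has a single located saddle point here, and others may exist. Counted from the start, the final form of molecule B is 1.3 kcal/mol higher. Molecule A passes over a barrier 5.0 kcal/mol lower than that of molecule B.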